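How high is the barrier for `C=[C:5]=[NH:1].NC[CH:6]([NH2:7])[CH3:3]>>C=[C:5]([NH2:1])[CH3:3].[H]/[N:7]=[CH:6]/CN`, and what does its transition state look like?

The forecaster thought of a concerted group transfer, a retro-ene-like fragmentation in which a methyl carbon should travel in place of a hydrogen. Let us look at the drawing with that thought in mind. C3 is the methyl carbon on C6, and C6 also bears N7, which carries H7. C5 is the central carbon of the cumulene, and N1 is its terminal nitrogen. The reacting atoms form a ring of six atoms: C3, C5, N1, H7, N7 and C6. Two bonds form, C3-C5 and N1-H7, and two break, C6-C3 and N7-H7. C6-N7 rises to a double bond, and C5-N1 drops to a single bond.

Now follow the forecast. The forecaster reasoned that a migrating methyl group should pass through a nearly planar carbon with partial bonds on both sides. That passage was thought to cost far more than a hydrogen shift through the same kind of ring. It reasoned that some help might come from the electrophilic central carbon and from the amino group on C6. The forecaster concluded that the carbon shuttle should still dominate the barrier. It pictured C3 close to midway between C6 and C5, since such alkyl transfers should be roughly symmetric. The hydrogen transfer was thought to be the easier half and should be moderately advanced. The forecaster concluded that the transition state should be central, since breaking and making should be comparably developed and the reaction should be only mildly exothermic.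

Now take the calculation, one question at a time. To give the two molecules names, partner A is `[CH3:3][CH:6]([NH2:7])CN`, which bears H7, C3, C6 and N7, and partner B is `C=[C:5]=[NH:1]`, which bears N1 and C5. The saddle point has a single imaginary frequency of 711i cm-1, and along the path the bonds change in one stage.

Begin with the new carbon bond. The path ends with a C3-C5 distance of 1.51 Å at the product end of the path. At the saddle point the optimised structure has a C3-C5 distance of 2.08 Å at the transition state. The forecast of 2.20 Å for C3-C5 was 0.12 Å too long, which counts as a hit. On the side that C3 is leaving, the path starts with a C6-C3 distance of 1.53 Å at the reactant end of the path, and the saddle point has a C6-C3 distance of 2.18 Å at the transition state. Next comes the hydrogen, where the path starts with an N7-H7 distance of 1.02 Å at the reactant end of the path. The saddle point has an N7-H7 distance of 1.07 Å at the transition state. The forecast of 1.30 Å for N7-H7 was 0.23 Å too long. Toward N1, the saddle point has an N1-H7 distance of 1.68 Å, and the path ends with an N1-H7 distance of 1.02 Å at the product end of the path.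

Lengths alone are hard to compare across different bonds, so we need a common yardstick: by bond order is meant the Wiberg bond order in the IAO basis, by charge the IAO charge, at B3LYP-D3(BJ)/def2-SVP. How far has each bond come? C3-C5 has made 45% of its change in bond order at the transition state, and C6-C3 has made 58% of its change in bond order. For the hydrogen, N1-H7 has made 18% of its change in bond order, and N7-H7 has made 21% of its change in bond order. The four forming and breaking bonds have made 36% of their change in bond order on average. The blind forecast that the transition state would be central does not hold: the saddle point is early.

You may also ask where the charge goes. Partner A has given up 0.30 e of charge at the transition state, and partner B has taken up 0.30 e of charge at the transition state. On N1 the path starts with -0.39 e on N1 at the reactant end of the path, and the saddle point has -0.53 e on N1 at the transition state. The frontier orbitals belong beside this: the gap from the HOMO of partner A to the LUMO of partner B at B3LYP-D3(BJ)/def2-SVP, 6.0 eV, is smaller than the gap from the HOMO of partner B to the LUMO of partner A at B3LYP-D3(BJ)/def2-SVP, 7.8 eV.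

That leaves your first question, the height. Unless something else is named, an energy here is an electronic energy at ωB97M-V/def2-TZVP on geometries from B3LYP-D3(BJ)/def2-SVP in the gas phase, and a barrier is counted from the complex of the two partners. For the whole path, the calculation comes to a reaction energy in electronic energy between the minima at the two ends of the path at ωB97M-V/def2-TZVP//B3LYP-D3(BJ)/def2-SVP in the gas phase that comes to -10.2 kcal/mol. The climb can be split into the price of reshaping each molecule and what they regain from each other. The electronic distortion energy of partner A at B3LYP-D3(BJ)/def2-SVP in the gas phase, 66.4 kcal/mol, is larger than that of partner B, 27.8 kcal/mol. The 66.4 kcal/mol of electronic energy to distort partner A, the 27.8 kcal/mol of electronic energy to distort partner B and the electronic interaction energy of -23.8 kcal/mol between them add up to the barrier of 70.4 kcal/mol in electronic energy above the separated molecules at B3LYP-D3(BJ)/def2-SVP in the gas phase. Now the number you asked for: the computed step has a barrier of 85.2 kcal/mol in electronic energy above the complex of the two partners at ωB97M-V/def2-TZVP//B3LYP-D3(BJ)/def2-SVP in the gas phase. The blind forecast of 52.0 kcal/mol for the barrier in electronic energy above the complex of the two partners at ωB97M-V/def2-TZVP//B3LYP-D3(BJ)/def2-SVP in the gas phase was 33.2 kcal/mol too low.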